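The question is how high the barrier of the step `C[CH2:9][C@@:5]([O-:8])([O:1]C)[C:3](C)=[O:4]>>C[CH2:9][C@@:3](C)([C:5](=[O:8])[O:1]C)[O-:4]` stands, and which number that word names.

As drawn, C5 carries four groups: the oxygen O8 with the negative charge, the methoxy oxygen O1, the ethyl group through its methylene carbon C9, and the carbon C3. C3 bears a methyl group and is double-bonded to O4. On the product side C9 sits on C3, O4 carries the negative charge, and C5 is the carbonyl carbon of a methyl ester. Reading the two sides against each other, C9-C3 forms and C5-C9 breaks in the same step, while O8-C5 rises to a double bond and C3-O4 drops to a single bond. As drawn, from left to right, this step is a 1,2-shift of a carbon group in the alkoxide adduct of an aliphatic 1,2-diketone, the migration step of the benzilic ester rearrangement.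

From the structures one would expect the alkoxide on O8 to push its lone pair into the breaking C5-C9 bond. The forecaster reasoned that the ester carbonyl created at C5 would be much more stabilised than the tetrahedral alkoxide. The forecaster thought the ketone at C3 reasonably electrophilic because of the two oxygens on C5. The methyl group on C3 should slightly lower that electrophilicity. A primary alkyl group was thought to have modest migratory aptitude compared with aryl or hydride. The forecaster expected the barrier to come from a concerted migration through a bridge of C5, C9 and C3. The forecaster thought the tertiary alkoxide on O4 would be less stabilised than the reactant alkoxide, and that this would offset part of the gain from the ester. The step as a whole should run downhill.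

The convention for the energies comes next: what follows is electronic energy at ωB97M-V/def2-TZVP on geometries from B3LYP-D3(BJ)/ma-def2-SVP (with p functions on hydrogen) in a conductor-like polarizable continuum model of water wherever nothing else is named, with each barrier counted from the reactant at its lowest located minimum; the geometries were optimised in that medium too. For the shift of the ethyl group the calculation finds a barrier in electronic energy above the reactant at its lowest located minimum at ωB97M-V/def2-TZVP//B3LYP-D3(BJ)/ma-def2-SVP (with p functions on hydrogen) in a conductor-like polarizable continuum model of water that comes to 24.2 kcal/mol. The blind forecast of 22.0 kcal/mol for the barrier in electronic energy above the reactant at its lowest located minimum at ωB97M-V/def2-TZVP//B3LYP-D3(BJ)/ma-def2-SVP (with p functions on hydrogen) in a conductor-like polarizable continuum model of water came out 2.2 kcal/mol too low.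

That number is the start of a list, since other kinds of energy can be quoted for the same saddle point. With zero-point energy the saddle point has a barrier in electronic energy with zero-point energy above the reactant at its lowest located minimum at ωB97M-V/def2-TZVP//B3LYP-D3(BJ)/ma-def2-SVP (with p functions on hydrogen) in a conductor-like polarizable continuum model of water that comes to 22.8 kcal/mol. Enthalpy is the next kind, with a barrier in enthalpy above the reactant at its lowest located minimum at ωB97M-V/def2-TZVP//B3LYP-D3(BJ)/ma-def2-SVP (with p functions on hydrogen) in a conductor-like polarizable continuum model of water that comes to 22.8 kcal/mol. Free energy with harmonic modes comes then, as a barrier in free energy (harmonic, 1 atm) above the reactant at its lowest located minimum at ωB97M-V/def2-TZVP//B3LYP-D3(BJ)/ma-def2-SVP (with p functions on hydrogen) in a conductor-like polarizable continuum model of water that comes to 22.8 kcal/mol. Treating the low modes after Grimme gives a barrier in free energy (low modes after Grimme, 1 atm) above the reactant at its lowest located minimum at ωB97M-V/def2-TZVP//B3LYP-D3(BJ)/ma-def2-SVP (with p functions on hydrogen) in a conductor-like polarizable continuum model of water that comes to 22.8 kcal/mol. The standard state of a free energy for a dissolved species is the reference concentration, or pressure, at which that free energy is quoted. On the molar standard state, the same treatment gives a barrier in free energy (low modes after Grimme, 1 M) above the reactant at its lowest located minimum at ωB97M-V/def2-TZVP//B3LYP-D3(BJ)/ma-def2-SVP (with p functions on hydrogen) in a conductor-like polarizable continuum model of water that comes to 22.8 kcal/mol.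

There remains the question of where the step leads. The path ends with a -6.9 kcal/mol reaction energy in electronic energy between the minima at the two ends of the path at ωB97M-V/def2-TZVP//B3LYP-D3(BJ)/ma-def2-SVP (with p functions on hydrogen) in a conductor-like polarizable continuum model of water. The same two minima also show a -7.6 kcal/mol reaction energy in electronic energy between the minima at the two ends of the path at B3LYP-D3(BJ)/ma-def2-SVP (with p functions on hydrogen) in a conductor-like polarizable continuum model of water. The separate molecules have a -6.8 kcal/mol reaction energy in electronic energy between the separate, relaxed molecules of the two sides at ωB97M-V/def2-TZVP//B3LYP-D3(BJ)/ma-def2-SVP (with p functions on hydrogen) in a conductor-like polarizable continuum model of water. The blind forecast of -16.0 kcal/mol for the reaction energy in electronic energy between the separate, relaxed molecules of the two sides at ωB97M-V/def2-TZVP//B3LYP-D3(BJ)/ma-def2-SVP (with p functions on hydrogen) in a conductor-like polarizable continuum model of water came out 9.2 kcal/mol too low.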